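Which groups sit on the reacting atoms of `CC(=O)[c:4]1[cH:6][cH:1][c:10]([O:13][CH2:5]/[CH:2]=[CH:12]/C)[cH:11][cH:3]1>>CC(=O)[C:4]1=[CH:6][C@H:1]([C@@H:12](C)[CH:2]=[CH2:5])[C:10](=[O:13])[CH:11]=[CH:3]1`? Ring carbon C10 carries the ether oxygen O13, and O13 carries the methylene carbon C5. From C5 the chain runs on to C2, which is joined by a double bond to C12, and C12 bears a methyl group. C1, the ring carbon next to C10, carries a hydrogen. The acetyl group stands on C4, opposite C10 in the ring.

As drawn, from left to right, this step is a Claisen-type [3,3]-sigmatropic rearrangement of an allyl vinyl or allyl aryl ether, sulfide or amine.

What changes between the two drawings? C1-C12 forms and O13-C5 breaks. C10-O13 rises to a double bond, and so does C5-C2. In the ring, C6-C4 and C3-C11 each rise to a double bond. C2-C12, C1-C10 and C1-C6 each drop to a single bond.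

What might all this cost? The forecaster reasoned that the cost would come from the aromatic stabilization lost by the ring. The new carbonyl at C10 was thought to repay only part of that. The forecaster expected the methyl on C12 to weaken the forming bond a little. The forecaster reasoned that the acetyl group would pull electron density from the ring and slightly disfavor bond formation at C1. Both effects should push the barrier up a little. The forecaster expected conjugation of the acetyl group in the product to recover part of the loss. The product should still lie above the reactant in energy.

How high is the climb? Unless the sentence names something else, read every energy as electronic energy at ωB97M-V/def2-TZVP on geometries from B3LYP-D3(BJ)/def2-SVP in the gas phase and every barrier as measured from the reactant at its lowest located minimum. The calculation finds a 40.6 kcal/mol barrier at ωB97M-V/def2-TZVP//B3LYP-D3(BJ)/def2-SVP in the gas phase, in electronic energy, above the reactant at its lowest located minimum. The blind forecast of 33.0 kcal/mol for the barrier in electronic energy above the reactant at its lowest located minimum at ωB97M-V/def2-TZVP//B3LYP-D3(BJ)/def2-SVP in the gas phase came out 7.6 kcal/mol too low.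

From where else can the count begin? The path has a reactant end of its own. From there the same saddle point has a 40.3 kcal/mol barrier at ωB97M-V/def2-TZVP//B3LYP-D3(BJ)/def2-SVP in the gas phase, in electronic energy, above the minimum at the reactant end of the path.

What do other levels make of the same structures? One set of structures, the saddle point and the minima on both sides as optimised at B3LYP-D3(BJ)/def2-SVP, gives a barrier in electronic energy above the reactant at its lowest located minimum in the gas phase of 34.8 kcal/mol at B3LYP-D3(BJ)/def2-SVP, 32.5 kcal/mol at B3LYP-D3(BJ)/def2-TZVP, 40.3 kcal/mol at M06-2X/6-311+G(d,p) and 40.6 kcal/mol at ωB97M-V/def2-TZVP. Two shifts can be read against the level on which the geometries were optimised. In electronic energy in the gas phase, the change from B3LYP-D3(BJ)/def2-SVP to B3LYP-D3(BJ)/def2-TZVP//B3LYP-D3(BJ)/def2-SVP lowers the barrier, counted from the reactant at its lowest located minimum, by 2.3 kcal/mol. In the same comparison, in electronic energy in the gas phase, the change from B3LYP-D3(BJ)/def2-SVP to M06-2X/6-311+G(d,p)//B3LYP-D3(BJ)/def2-SVP raises the barrier, counted from the reactant at its lowest located minimum, by 5.5 kcal/mol.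

Where does the step lead? The path has a 15.3 kcal/mol reaction energy at ωB97M-V/def2-TZVP//B3LYP-D3(BJ)/def2-SVP in the gas phase, in electronic energy, between the minima at the two ends of the path. It also has a 17.9 kcal/mol reaction energy at B3LYP-D3(BJ)/def2-SVP in the gas phase, in electronic energy, between the minima at the two ends of the path. The step has a 12.2 kcal/mol reaction energy at ωB97M-V/def2-TZVP//B3LYP-D3(BJ)/def2-SVP in the gas phase, in electronic energy, between the reactant and the product, each at its lowest located minimum. The blind forecast of 3.0 kcal/mol for the reaction energy in electronic energy between the reactant and the product, each at its lowest located minimum at ωB97M-V/def2-TZVP//B3LYP-D3(BJ)/def2-SVP in the gas phase came out 9.2 kcal/mol too low.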